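The bonds to make and break stand in `CCO[C:6](=[CH2:2])[CH2:8][Se@:9](C)=[O:5]>>CCO[C:6]([CH2:2][O:5][Se:9]C)=[CH2:8]`: C2-O5 forms and C8-Se9 breaks. The reactant is a selenoxide: Se9 carries a methyl group and a doubly bonded oxygen, O5, and its third bond goes to the methylene carbon C8. C8 is joined to C6, which carries an ethoxy group and a double bond to the terminal methylene carbon C2. The ethoxy group stands on the middle carbon of the three-carbon chain C2, C6, C8, next to both reacting ends. The reacting atoms C2, C6, C8, Se9 and O5 form a ring of five atoms in the transition state. C2-C6 drops to a single bond, C6-C8 rises to a double bond, and Se9-O5 drops to a single bond. In the product, C8 is a terminal methylene carbon, C2 bears O5, and O5 joins C2 to Se9, a selenium with two single bonds. This reaction's class has a card (a summary in numbers, counted over reactions of one class), which rests on 33 reactions of our own computing; each is, as drawn, a [2,3]-sigmatropic rearrangement of an allylic sulfoxide or selenoxide (the Mislow-Evans type); without exception they start from allyl methyl selenoxide, or an allyl methyl selenoxide with a group on the middle carbon or an (E) group on the far end carbon of the allyl part. A barrier counts from the minimum at the reactant end of the path; all energies are electronic, at ωB97M-V/def2-TZVP//B3LYP-D3(BJ)/def2-SVP in the gas phase. Eight of ten barriers of the card lie between 14.9 kcal/mol and 19.0 kcal/mol; the median is 16.5 kcal/mol. Tried on its own members, each left out in turn, the median of the others misses the calculated barrier by 1.3 kcal/mol on the mean; 82% of these estimates lie within two kcal/mol. Without this reaction in the count the card's median, its estimate, is 16.5 kcal/mol. This reaction's calculated barrier is 22.4 kcal/mol. That lies over the upper end of the span of the card's middle eight tenths. The estimate is 5.9 kcal/mol too low; this miss is larger than the card's mean error, 1.3 kcal/mol. At the saddle point, in eight of ten of the card's reactions C2-O5 measures between 2.06 Å and 2.15 Å; the card's estimate is 2.12 Å, the calculated length 2.11 Å; in eight of ten of the card's reactions C8-Se9 measures between 2.42 Å and 2.60 Å; the card's estimate is 2.50 Å, the calculated length 2.60 Å.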